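In `O=c1cc[cH:2][cH:6]o1>>O=C1C=C[CH2:2][C-:6]=[O+]1` the bond C2-H6 forms and the bond C6-H6 breaks. In `C[c:11]1o[c:4](N)[cH:1][c:10]1N>>C[C@:11]12O[C@@:4]1(N)[CH:1]=[C:10]2N` a single bond forms, C4-C11, and no bond breaks. They are called the first reaction and the second reaction from here on, in the order of the drawings.

The starting molecule of the first reaction, `O=c1cc[cH:2][cH:6]o1`, is a pyranone: a six-membered ring of five carbon atoms and one oxygen atom, with a carbonyl group on a carbon next to the ring oxygen. Each of the other four ring carbons bears one hydrogen, so the molecule holds four carbon-hydrogen bonds and no other bond to hydrogen. C6 is the other carbon bonded to the ring oxygen, the one without the carbonyl group, and C2 is its carbon neighbour in the ring. H6 leaves C6 and ends on C2, a shift between two adjacent carbon atoms. C6-C2 drops to a single bond. The product is `O=C1C=C[CH2:2][C-:6]=[O+]1`. There C2 is a methylene group and C6 bears neither a hydrogen nor a substituent. The drawing gives C6 a formal negative charge and a double bond to the ring oxygen, which carries the formal positive charge. The ring keeps its six atoms, and the carbonyl group and the carbon-carbon double bond beside it are still in place.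

The starting molecule of the second reaction, `C[c:11]1o[c:4](N)[cH:1][c:10]1N`, is a furan, a five-membered ring of four carbon atoms and one oxygen atom. C11 and C4 are the two carbons bonded to the ring oxygen; C11 bears a methyl group and C4 an amino group. C10, next to C11, bears another amino group, and C1, between C4 and C10, bears the ring's one hydrogen. Counted off the drawing, the bonds to hydrogen are eight: three in the methyl group, two in each amino group, one on C1. C4-C11 forms across the ring, between the two carbons that already share the oxygen. C4-C1 drops to a single bond, C11-C10 drops to a single bond, and C10-C1 rises to a double bond. The product is `C[C@:11]12O[C@@:4]1(N)[CH:1]=[C:10]2N`. It is bicyclic: a three-membered ring that holds the oxygen is fused, along the new bond, to a four-membered carbon ring with one double bond. C11 and C4 are drawn there with four single bonds each and with a defined configuration. The methyl group, both amino groups and all eight bonds to hydrogen stand on both sides of the arrow.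

Read side by side, the drawings have several things in common. Each reaction starts from an unsaturated ring with one oxygen atom in it. Each is an isomerisation in which no atom leaves or enters. In each, the atoms whose bonds change sit next to the ring oxygen or one position away. They part in much else. The ring sizes differ, six atoms against five. The first reaction has a carbonyl group and no nitrogen; the second reaction has two amino groups, a methyl group and no carbonyl group. The first reaction leaves the ring count untouched and ends in a structure drawn with formal charges; the second reaction turns one ring into two and ends in a structure drawn without charges. On the count of molecules and on the part played by hydrogen, one or more of the bonds that form or break in the first reaction end at a hydrogen atom, in the second reaction none does; both start from one molecule and end as one.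

The level is ωB97M-V/def2-TZVP on geometries from B3LYP-D3(BJ)/def2-SVP in the gas phase throughout; each barrier is counted from the minimum at the reactant end of the path. A frequency calculation at B3LYP-D3(BJ)/def2-SVP gives the zero-point and thermal terms; the temperature is 298.15 K. From electronic energy to free energy, the first reaction's barrier in kcal/mol reads 75.7 (electronic energy), 71.8 (zero-point energy added), 71.9 (enthalpy), 71.7 (free energy, harmonic, 1 atm), 71.7 (free energy, low modes after Grimme, 1 M). From electronic energy to free energy, the second reaction's barrier in kcal/mol reads 75.6 (electronic energy), 73.2 (zero-point energy added), 72.9 (enthalpy), 73.8 (free energy, harmonic, 1 atm), 73.7 (free energy, low modes after Grimme, 1 M). A move of the standard state from 1 atm to 1 M changes neither free-energy barrier: one species goes in and one saddle point comes out in each reaction. The low modes' treatment after Grimme moves the first reaction's barrier by 0.0 and the second's by -0.1 kcal/mol in the last step, apart from the standard state.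

For the hydrogen shift in the pyranone and the ring closure in the furan, in electronic energy the two barriers lie within 1.0 kcal/mol of each other; in free energy (low modes after Grimme, 1 M) the second reaction's is the higher by 2.0 kcal/mol. The move of H6 from C6 to C2 can be set against other shifts of its kind: -3.9 kcal/mol is the first reaction's zero-point step; the 830 reactions from one molecule, where a hydrogen goes from carbon to carbon, have a median of -3.7, with the first tenth at -5.2 and the last at -2.7 kcal/mol: it lies between the two tenths. Closing C4-C11 touches carbon atoms alone, and among the 5,257 reactions from one molecule with no hydrogen among the atoms whose bonds form or break the zero-point step has a median of -1.9 and its first and last tenth at -3.3 and -0.8 kcal/mol: the second reaction's, -2.4 kcal/mol, lies between these two tenths. With the shift and the ring closure side by side, adding zero-point energy moves the first reaction's barrier by -3.9 and the second reaction's by -2.4 kcal/mol: the first reaction's step is the lower by 1.5 kcal/mol. Counting off the drawings gave four bonds to hydrogen in the pyranone and eight in the furan; above 2,500 cm-1 the first reaction has four modes in the reactant and three at the saddle point, the second eight and eight; in both the first count equals the number of bonds to hydrogen atoms. In the pyranone C6-H6 breaks and C2-H6 forms; the modes above 2,500 cm-1 move the first reaction's barrier by -4.8 and the second's by -0.2 kcal/mol: the first reaction's part is the lower by 4.6 kcal/mol; all other modes together move the first's by +0.9 and the second's by -2.2 kcal/mol. For a hydrogen shift set beside a carbon-carbon ring closure, the zero-point step is the lower where a hydrogen is among the atoms whose bonds form or break, as in 79 of 100 pairs of this kind. The modes above 2,500 cm-1 are the stretches of the bonds to hydrogen; in the first reaction the hydrogen whose bond breaks has no such stretch at the saddle point, and that stretch's zero-point energy comes off the barrier.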